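Student: How does this open chain of nitrogens become a ring, and how high is the barrier on the way?

Tutor: Let us start with the bonds that have to be made and broken, and read them off the drawing: `COCc1ccc(/[N:1]=[C:4](\C)[N:5]=[N+:6]=[N-:3])cc1>>COCc1ccc(-[n:1]2[c:4](C)[n:5][n:6][n:3]2)cc1`. N1-N3 is the one new bond, and no bond is drawn as breaking. N1 and N3 are joined through C4, N5 and N6, so a ring closes. The drawn product has a five-membered ring of four nitrogens and one carbon. As drawn, from left to right, this step is an azide-tetrazole ring closure.

In the reactant, N1 carries the aryl ring with its methoxymethyl group and is double-bonded to C4; C4 also holds a methyl group and N5. N5, N6 and N3 form the azide chain, with N3 at its end, a formal plus charge on N6 and a formal minus charge on N3. The product is drawn with no formal charges. No atom leaves and none comes in, so the two structures are isomers. For the bonds that change, bond orders are Wiberg bond orders in the IAO basis. Reading the new ring with alternating bonds, N1-C4 and N5-N6 each drop to a single bond and C4-N5 rises to a double bond.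

The rest is open, and we take it along the path. For the energies ahead, barriers are counted from the minimum at the reactant end of the path; unless something else is named they are given in electronic energy, in the gas phase, at B3LYP-D3(BJ)/def2-SVP.

Where does the transition state lie? The transition state lies at 33% of the stretch of the path in which the bonds change, and judged by how far the bond changes have come, the transition state is early.

Now look at the atoms N1 and N3. 33% into the stretch of the path in which the bonds change, the electronic energy at B3LYP-D3(BJ)/def2-SVP in the gas phase stands at 14.0 kcal/mol above the minimum at the reactant end of the path; N1-N3 is 2.17 Å long (bond order 0.33).

How high is the barrier? The calculation gives a barrier in electronic energy above the minimum at the reactant end of the path at B3LYP-D3(BJ)/def2-SVP in the gas phase that comes to 14.0 kcal/mol, beside a barrier in electronic energy above the minimum at the reactant end of the path at ωB97M-V/def2-TZVP//B3LYP-D3(BJ)/def2-SVP in the gas phase that comes to 14.8 kcal/mol.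

And in how many stages do the bonds change? Along the path the bonds change in one stage.

At what point of the stretch has N1-N3 come to half of its change? N1-N3 reaches half of its change at 59% of the stretch of the path in which the bonds change.

Now go back to N1-N3 and move on along the path. 75% into the stretch of the path in which the bonds change, the electronic energy at B3LYP-D3(BJ)/def2-SVP in the gas phase stands at 5.3 kcal/mol above the minimum at the reactant end of the path; N1-N3 is 1.69 Å long (bond order 0.83).

Note that the point at 75% of that stretch is not the path's end: its energy stands 17.4 kcal/mol above the minimum at the product end of the path. The step comes out with a reaction energy of -12.1 kcal/mol in electronic energy between the minima at the two ends of the path at B3LYP-D3(BJ)/def2-SVP in the gas phase.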